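The groups around the reacting atoms can be read straight off the drawing: `[CH2:8]=[CH:1]CN(C(=O)Cn1c(nc2c1cncc2)SCc1ccc(cc1)F)c1ccccc1.[O-:6][N+:4]#[C:2]C1CCCCC1>>c1cc(N(C[C@H:1]2[CH2:8][C:2](=[N:4][O:6]2)C2CCCCC2)C(=O)Cn2c(SCc3ccc(cc3)F)nc3ccncc23)ccc1`. C8 is the bare terminal methylene of the allyl group. C1, its neighbour, bears one hydrogen and a methylene group, and that methylene joins it to the amide nitrogen, which also carries a phenyl ring. On the other molecule, C2 bears the cyclohexyl ring and is triple-bonded to N4, and N4 carries O6. Two bonds form, C8-C2 and C1-O6. In the product, C8-C1 is a single bond, C2-N4 is a double bond, and C1, C8, C2, N4 and O6 make up one ring. This is a cycloaddition of a nitrile oxide to a terminal alkene.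

The forecaster was shown the structures, the bonds that change, the method and the questions, but no number. The forecaster judged the alkene to be essentially unactivated. The forecaster reasoned that the methylene group would leave the amide nitrogen only a mild pull on the alkene. The forecaster thought the large substrate would hold the nitrile oxide through dispersion and electrostatic contacts. Losing some of that attraction should add to the barrier. The forecaster expected C8-C2 to be the shorter forming bond at the saddle point. It reasoned that C1-O6 would be the longer contact because the oxygen end would close later and C1 would be more hindered. The geometries and energies were obtained with the neural network potential OrbMol v2. The potential imitates ωB97M-V/def2-TZVPD. Geometries and energies both carry a correction from a small network taught on related steps at the potential's target DFT level.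

Now the transition state itself. The computed structure shows C8-C2 at 2.14 Å and C1-O6 at 2.27 Å in the transition state. The forecast of 2.22 Å for C8-C2 lay 0.08 Å too long. For the carbon-oxygen contact, the forecast of 2.40 Å for C1-O6 proved 0.13 Å too long. Set beside these, the product shows C8-C2 of length 1.51 Å in the path's last minimum and C1-O6 measuring 1.44 Å at the path's product end. GFN2-xTB supplied both the charges and the Wiberg bond orders. The two forming bonds show a bond order of 0.28 for C8-C2 at the transition state and a bond order of 0.20 for C1-O6. The same structure also shows a bond order of 1.68 for C8-C1, a bond order of 2.11 for C2-N4 and a bond order of 1.35 for N4-O6.

Next comes the height of the step. For the energies, the scale is gas-phase electronic energy, from the partners' complex. The calculation puts the step at a 19.9 kcal/mol barrier. The blind guess of 16.0 kcal/mol for the barrier turned out 3.9 kcal/mol too low. The balance of the step is a -42.6 kcal/mol reaction energy, from one end of the path to the other. Only one starting conformer and arrangement of the partners was followed.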